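Let us begin with what a forecaster at this board would have: the structures, the bonds that change, the level, the medium and the question, and it would have none of the calculated numbers. We draw the step across the top: `[O:2]=[CH2:9].C[CH2:1][C:3](C)(CN)[CH3:5]>>C[C:3](CN)=[CH2:5].C[CH2:1][CH2:9][OH:2]`. Partner A is `C[CH2:1][C:3](C)([CH3:5])CN`, which bears C1, C3, H5 and C5, and partner B is `[CH2:9]=[O:2]`, which bears O2 and C9.

Let us read the left side slowly. C3 is a quaternary carbon with four carbon neighbours: C1 of an ethyl group, C5, a plain methyl group, and the carbon of an aminomethyl group. H5 is one of the hydrogens of C5. C9 and O2 are the two atoms of the carbonyl. On the right, C1 is bonded to C9, the former H5 is bonded to O2, and C3 and C5 are the two ends of a carbon-carbon double bond that still bears the methyl and the aminomethyl groups. Two bonds form here, C9-C1 and O2-H5, and two break, C1-C3 and H5-C5. C3-C5 rises to a double bond, and C9-O2 drops to a single bond. We count C1, C3, C5, H5, O2 and C9 around the loop: the reacting atoms form a ring of six atoms at the transition state.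

What would one make of this with no computer at hand? The forecaster reasoned that a sigma bond was playing the part of the pi bond in an ordinary ene reaction. The forecaster judged an alkane carbon-carbon bond to be a poor donor, and it thought the hydrogen on C5 unactivated. The migrating ethyl group would have to pass through a bridging arrangement with the look of a carbanion or a radical. The forecaster concluded that the step had no low-energy orbital pathway. The barrier would have to pay for all of this, and the forecaster guessed a figure for it. The forecaster judged the step to be uphill in electronic energy, and it reasoned that the transition state should then lie toward the product side. Such a transition state would be late. The new C9-C1 bond should still be long at the saddle point, and H5-C5 should be stretched past its normal length.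

Now we turn to the calculation, and to energy. What follows is electronic energy at B3LYP-D3(BJ)/def2-SVP in the gas phase wherever nothing else is named, with each barrier counted from the separated molecules. For the overall step we write down a 4.8 kcal/mol reaction energy in electronic energy between the separate, relaxed molecules of the two sides at B3LYP-D3(BJ)/def2-SVP in the gas phase.

The frontier orbitals come next. Partner A has the HOMO of partner A at -6.2 eV and the LUMO of partner A at 1.2 eV. Partner B has the HOMO of partner B at -7.4 eV and the LUMO of partner B at -1.3 eV. The gap from the HOMO of partner B to the LUMO of partner A, 8.6 eV, is larger than the gap from the HOMO of partner A to the LUMO of partner B, 4.9 eV.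

How high is the pass, and who pays for it? The 94.9 kcal/mol of electronic energy to distort partner A, the 11.6 kcal/mol of electronic energy to distort partner B and the electronic interaction energy of -28.1 kcal/mol between them add up to the barrier of 78.4 kcal/mol in electronic energy above the separated molecules at B3LYP-D3(BJ)/def2-SVP in the gas phase. The blind forecast of 76.0 kcal/mol for the barrier in electronic energy above the separated molecules at B3LYP-D3(BJ)/def2-SVP in the gas phase lies 2.4 kcal/mol under the calculated value.

Next we ask about the shape of the path, and the path runs in one stage. We go around the ring at the saddle point, bond by bond. For the forming bond on carbon the calculation has C9-C1 at 2.07 Å at the transition state, against C9-C1 at 1.53 Å at the product end of the path. On that distance, the blind forecast of 2.15 Å for C9-C1 at the transition state is 0.08 Å longer than the calculated value and counts as a hit. On the hydrogen that leaves carbon, the optimised structure has H5-C5 at 1.14 Å, against H5-C5 at 1.10 Å at the reactant end of the path. The blind forecast of 1.45 Å for H5-C5 at the transition state is 0.31 Å longer than the calculated value. At C3 we write C1-C3 at 2.56 Å, against C1-C3 at 1.55 Å at the reactant end of the path. At O2 we write O2-H5 at 1.65 Å at the transition state, against O2-H5 at 0.97 Å at the product end of the path.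

We need one definition for the next question: by bond order is meant the Wiberg bond order in the IAO basis, by charge the IAO charge. How far has each bond come? Among the forming bonds, the bond order of C9-C1 at the transition state, 0.50, is larger than that of O2-H5, 0.14. Among the breaking bonds, the bond order of C1-C3 at the transition state, 0.35, is smaller than that of H5-C5, 0.76. The two bonds that change in order stand at a bond order of 1.18 for C3-C5 at the transition state and a bond order of 1.48 for C9-O2. C9-C1 stands at 49% of its change in bond order, and C1-C3 stands at 65% of its change in bond order. O2-H5 stands at 16% of its change in bond order, and H5-C5 stands at 21% of its change in bond order. As for the sequence, along the path H5-C5 lags behind C1-C3, and along the path O2-H5 lags behind C1-C3. Between the partners, partner A has given up 0.28 e of charge at the transition state, and partner B has taken up 0.28 e of charge at the transition state. The four forming and breaking bonds have made 38% of their change in bond order on average at the transition state. The blind forecast that the transition state would be late does not hold: this is an early transition state. For steps of this kind the more reliable ωB97M-V/def2-TZVP puts the barrier about 9 kcal/mol higher than B3LYP-D3(BJ)/def2-SVP does, which would make it about 87 kcal/mol for this step.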